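`O=[N+]([O-])[CH2:2][C@H:6](C(F)(F)F)[O:1][CH:8]=[O:3]>>[OH:3][CH:8]=[O:1].O=[N+]([O-])/[CH:2]=[CH:6]\C(F)(F)F`

`CC(C)(C)[C@@H:6]([CH2:2][N+](=O)[O-])[O:1][CH:8]=[O:3]>>CC(C)(C)/[CH:6]=[CH:2]\[N+](=O)[O-].[O:1]=[CH:8][OH:3]`

Read from left to right, both reactions drawn here are of one class: each is an ester pyrolysis (syn elimination of an acid from a carboxylic or carbonic ester).

One group separates the two structures: the trifluoromethyl member has a trifluoromethyl group on C6, and the tert-butyl member has a tert-butyl group on that same carbon. Each molecule is a formate ester built on a two-carbon chain. C6 bears the changed group, one hydrogen and the ester oxygen O1. Its neighbour C2 bears the nitro group and two hydrogens, one of them H2. O1 is joined to the formyl carbon C8, and C8 carries the carbonyl oxygen O3. In both reactions the reacting atoms H2, O3, C8, O1, C6 and C2 form a ring of six atoms at the transition state. The H2-C2 bond breaks, the H2-O3 bond forms, and the C6-O1 bond breaks. C2-C6 rises to a double bond. O1-C8 rises to a double bond, and C8-O3 drops to a single bond. The changed group sits directly on C6, a reacting atom, and stands outside the ring. Both reactions give formic acid and a nitroalkene, with the nitro group on C2 and the changed group on C6.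

A gap is called only where it is larger than 1.0 kcal/mol; either member's barrier starts from the reactant at its lowest located minimum; each structure is the one optimised at B3LYP-D3(BJ)/def2-SVP, whatever the level of its energy; every barrier below is an electronic energy in the gas phase.

The trifluoromethyl member comes to a barrier of 52.9 kcal/mol at M06-2X/def2-TZVP, the tert-butyl member to one of 50.6 kcal/mol; the gap is 2.3 kcal/mol, and the lower barrier is the tert-butyl member's.

At ωB97M-V/def2-TZVP one finds a barrier of 52.1 kcal/mol for the trifluoromethyl member and of 49.0 kcal/mol for the tert-butyl member: the tert-butyl member has the lower barrier, by 3.1 kcal/mol.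

From M06-2X/def2-TZVP to ωB97M-V/def2-TZVP the trifluoromethyl member's barrier moves by -0.8 kcal/mol and the tert-butyl member's by -1.6 kcal/mol: the gap (the tert-butyl member's barrier less the trifluoromethyl member's) goes from -2.3 kcal/mol to -3.1 kcal/mol and so moves by 0.8 kcal/mol.

For the 202 pairs counted in this class, which 216 reactions make up, the sizes of the moves have these medians: 2.5 kcal/mol for a barrier, 0.3 kcal/mol for a gap; for eight of ten gaps the move is 1.0 kcal/mol or less; taken over the 140 pairs whose gap is called at M06-2X/def2-TZVP: the same order at ωB97M-V/def2-TZVP in 137, the other order in none, too close to call in 3; this pair is one of those counted.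

With a further pair of the class in view, the gap at M06-2X/def2-TZVP carries over to ωB97M-V/def2-TZVP as it is, within 1.0 kcal/mol in eight cases of ten; a single barrier is another matter: its median move, 2.5 kcal/mol, is at least twice the gap's, 0.3 kcal/mol; none of these numbers says how accurate either level is.

For this pair the gap's move is 0.8 kcal/mol: within the 1.0 kcal/mol that covers eight cases of ten; the pair's order holds: the tert-butyl member has the lower barrier at M06-2X/def2-TZVP and at ωB97M-V/def2-TZVP.

How often such an estimate holds was counted on some computed cases of the class; for further cases it may hold less often.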